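Notes to self on this step. The forecaster saw the structures, the bonds that change, the setting of the calculation and what was being asked. It saw no number from the calculation, neither an energy nor a length. Everything in the first part of these notes is reasoning from drawings.

The drawing: `c12[nH]c(c(c2ccc(Cl)c1)/[CH:10]=[N:5]/c1ccc(F)cc1)Cl.C1CC[N:7](/[CH:1]=[CH:2]\C)[C@@H]1[C:8](=O)[OH:4]>>C1/[N+:7](=[CH:1]\[C@@H:2]([C@@H:10](c2c3c([nH]c2Cl)cc(Cl)cc3)[NH:5]c2ccc(cc2)F)C)[C@H]([C:8]([O-:4])=O)CC1`.

The step is an addition of a proline enamine to an imine.

On the left stand two molecules. The substrate has an N5-C10 double bond, with a fluorophenyl ring on N5 and an indole ring bearing two chlorines on C10. The propanal proline enamine has a C1-C2 double bond, with C1 on the ring nitrogen N7 and a methyl group on C2, and its carboxylic acid holds H4 on O4. On the right stands one molecule. C10-C2 forms, H4-O4 breaks and N5-H4 forms. C1-C2 falls to a single bond, N7-C1 rises to a double bond and N5-C10 falls to a single bond. The product is drawn with a formal plus charge on N7 and a formal minus charge on O4.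

The forecaster reasoned that charge would build on N5 as C2 approached C10 and on the iminium unit around N7. The forecaster argued that nothing here would stabilise separated charges. It reasoned that the proton would have to move far at the saddle point to keep the charges paired. The forecaster judged N5 a good proton acceptor, much better than a carbonyl oxygen, so it expected H4 to sit close to the middle and slightly nearer N5 than O4. Both H4-O4 and N5-H4 would then be stretched, with N5-H4 the shorter of the two.

For the energy, the forecaster reasoned that the two molecules in contact would lie well below the separated molecules in electronic energy. It expected the climb from there to bring the saddle point close to the separated molecules, perhaps slightly above them. The forecaster argued that joining two molecules into one ordered cyclic structure would add a cost in free energy. The forecaster concluded that these terms would fix the barrier.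

Now the calculation, with the proton.

In the reactant the optimised structure shows H4-O4 at 0.98 Å in the path's first minimum. At the transition state the calculation gives H4-O4 of length 1.66 Å in the transition structure. The guess of 1.30 Å for H4-O4 is 0.36 Å shorter than the calculated value.

On the nitrogen side of H4, the transition state has N5-H4 at 1.05 Å in the transition structure. The guess of 1.20 Å for N5-H4 is 0.15 Å longer than the calculated value. The product has N5-H4 at 1.02 Å in the path's last minimum.

Between the two carbons, the saddle point shows C10-C2 measuring 2.25 Å in the transition state, and the product shows C10-C2 measuring 1.59 Å at the product end.

The bond orders are Wiberg values, computed with GFN2-xTB. Around H4, the transition state has a bond order of 0.81 for N5-H4 in the transition state and a bond order of 0.08 for H4-O4. Between the carbons it has a bond order of 0.29 for C10-C2. Across the enamine unit the saddle point shows a bond order of 1.42 for C1-C2 and a bond order of 1.39 for N7-C1. The imine and carboxyl groups give a bond order of 1.34 for N5-C10 and a bond order of 1.43 for O4-C8.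

That leaves the energy. Barriers count from the separated molecules, in gas-phase free energy (low modes after Grimme, 1 atm and 298 K), if nothing else is said. The source of both energies and geometries is a neural network potential, OrbMol v2.

The step as drawn comes with a 10.6 kcal/mol reaction energy between the separated, relaxed molecules of the two sides. The climb comes out as a barrier of 22.6 kcal/mol. The blind guess of 16.0 kcal/mol for the barrier lies 6.6 kcal/mol under the calculated value. The path was traced from a single starting conformer. The potential approximates ωB97M-V/def2-TZVPD. To agree with DFT on like steps, the energy of the saddle point was lowered by three tenths of a kcal/mol.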